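`[H]/N=[CH:9]\[O:3]C.C[CH2:2]C`

The ring in which the bonds change has four atoms at the saddle point, C9, O3, H2 and C2 in that order, and it belongs to this reaction: `[H]/N=[CH:9]\[O:3]C.C[CH2:2]C>>[H]/N=[CH:9]\[CH:2](C)C.C[OH:3]`. Sorted by what happens to the bonds, this step stands with steps that start from two molecules, from a public data set, recomputed at one level, in which likewise a carbon-carbon bond forms, a hydrogen-oxygen bond forms, a carbon-hydrogen bond breaks and a carbon-oxygen bond breaks. The class takes in which changing bonds share an atom and leaves out all else in a structure; in size the members go up to 10 non-hydrogen atoms.

Notes on the drawing. One partner, `[H]/N=[CH:9]\[O:3]C`, is methyl formimidate. Its reacting carbon, C9, bears one hydrogen, a double bond to a nitrogen with its own hydrogen, and a single bond to O3. O3 is the oxygen of a methoxy group: its neighbours are C9 and a methyl carbon. The other partner, `C[CH2:2]C`, is propane, and C2 is its central carbon, a methylene carbon between two methyl groups. Of its two hydrogens, H2 is the one to track. Neither reactant carries a formal charge, and neither has a ring as drawn. Four bonds change, and the easiest way for me to remember them is by atom. At C9, C9-O3 breaks and C2-C9 forms. At H2, C2-H2 breaks and H2-O3 forms. C9 now bears an isopropyl group in `[H]/N=[CH:9]\[CH:2](C)C`, and O3 bears the former H2 beside its methyl group in methanol, `CO`.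

One level throughout, B3LYP-D3(BJ)/def2-SVP, geometries and harmonic frequencies included; 298.15 K, ideal gases at 1 atm each; in this class two molecules meet at the saddle point; each barrier is taken from the separated molecules. To the electronic barrier are added the changes in zero-point energy and thermal enthalpy and the entropy term, which is minus the temperature times the change in entropy. In free energy the barrier of this step reads 88.3 kcal/mol, in electronic energy 81.7 kcal/mol: they differ by the correction, +6.6 kcal/mol. The entropy term alone comes to +10.6 kcal/mol: at the saddle point two molecules move as one unit, and free motion has turned into vibration. Counted over 71 of the class's steps, the correction has a median of +8.2 kcal/mol; the middle four fifths reach from +6.4 kcal/mol to +9.4 kcal/mol; the step told here lies inside that range. For a further step of the class: its electronic barrier plus 8.2 kcal/mol, margin 1.8 kcal/mol: enough in at least four of five counted steps. For this step the sum is 89.9 kcal/mol, the computed barrier 88.3 kcal/mol: a gap of 1.6 kcal/mol, inside the margin.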